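`CC(=O)[N-:4]/[N+:9](C)=[N:6]/C.CC[C:1]#[C:7]C`

Two bonds have to be made here, N6-C1 and N4-C7, and as the structures are drawn no bond breaks. In the same step N6-N9 drops from a double to a single bond, and C1-C7 drops from a triple to a double bond. The whole change is drawn as `CC(=O)[N-:4]/[N+:9](C)=[N:6]/C.CC[C:1]#[C:7]C>>CC[C:1]1=[C:7](C)[N:4](C(C)=O)[N:9](C)[N:6]1C`.

One reactant, `CC(=O)[N-:4]/[N+:9](C)=[N:6]/C`, is built on a chain of three nitrogen atoms, N4, N9 and N6. The end atom N4 carries an acetyl group and a formal negative charge. The central atom N9 carries a methyl group and a formal positive charge. The other end atom, N6, carries a methyl group as well. The two formal charges cancel, and the molecule as a whole is neutral.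

The other reactant, `CC[C:1]#[C:7]C`, is a chain of five carbon atoms with an internal triple bond between C1 and C7. C1 carries an ethyl group and C7 a methyl group, and neither of these two atoms carries a hydrogen.

The product, `CC[C:1]1=[C:7](C)[N:4](C(C)=O)[N:9](C)[N:6]1C`, is a five-membered ring of three nitrogen atoms and two carbon atoms. Going round it, the atoms run C1, C7, N4, N9, N6 and back to C1. Every substituent of the reactants is still in place on the atom that carried it. The ethyl group stands on C1 and the methyl group on C7, at the two ends of the ring's carbon-carbon double bond. The acetyl group stands on N4, next to C7, and the remaining two methyl groups stand on N9 and N6, with N6 next to C1. The product, as drawn, has no formal charges.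

This reaction's class has a card, which rests on 36 reactions of our own computing; each is, as drawn, a 1,3-dipolar cycloaddition of an azimine to an alkyne, and has a path that joins its two ends; all of them pair an azimine with an internal alkyne or ethyne; of this reaction the same holds, and the card was counted without it. The level is ωB97M-V/def2-TZVP//B3LYP-D3(BJ)/def2-SVP in the gas phase, the energies are electronic, and a barrier counts from the separated molecules. From 8.0 kcal/mol to 21.5 kcal/mol run the middle eight tenths of the card's barriers; their median, 13.7 kcal/mol, is what the card estimates for this reaction. As an estimate for a member left out, the median of the others has a mean absolute error of 3.5 kcal/mol; for 53% of the members it lies within two kcal/mol. Calculated, this reaction's barrier is 12.7 kcal/mol. That lies inside the span of the card's middle eight tenths. The estimate is 1.0 kcal/mol too high; this miss is smaller than the card's mean error, 3.5 kcal/mol. At the saddle point, for N6-C1 eight of ten of the card's reactions have 2.08 Å to 2.20 Å; their median, the estimate, is 2.16 Å, and the calculation gives 2.17 Å, 0.01 Å from it; for N4-C7 eight of ten of the card's reactions have 2.12 Å to 2.22 Å; their median, the estimate, is 2.19 Å, and the calculation gives 2.22 Å, 0.03 Å from it. The estimate has the two forming bonds equally long to within 0.03 Å; in the calculation N4-C7 is the longer. By how far its bonds have changed, this is an early transition state.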